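`C[C:4](=O)[CH2:6]/[N:8]=[N:5]/O`

A: A ring of four reacting atoms, C4, C6, N8 and N5, marks the saddle point of this step: `C[C:4](=O)[CH2:6]/[N:8]=[N:5]/O>>C[C:4](=O)[N:5](O)[N:8]=[CH2:6]`.

B: Read the two ends for me. Which bonds change?

A: On the left, C4 is the carbonyl carbon of an acetyl group and is bonded to the methylene carbon C6. C6 is bonded to N8, and N8 is double-bonded to N5, which carries the hydroxyl group. On the right, the acetyl group stands on N5. So C4-N5 forms and C6-C4 breaks. C6-N8 rises to a double bond, and N5-N8 drops to a single bond.

B: The acetyl group shifts from C6 to N5, then. At which level were the structures optimised?

A: The saddle point and the minima on both sides were optimised at B3LYP-D3(BJ)/def2-SVP in the gas phase. The other levels here are single points on those geometries.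

B: Then two things are open. How high is the barrier at each level, and how far does each number stand from the one at the level of the geometries? What happens to the reaction energy?

A: Begin with the energy convention. What follows is electronic energy at B3LYP-D3(BJ)/def2-SVP in the gas phase wherever nothing else is named, with each barrier counted from the minimum at the reactant end of the path. For this step the calculation gives a 54.3 kcal/mol barrier in electronic energy above the minimum at the reactant end of the path at B3LYP-D3(BJ)/def2-SVP in the gas phase.

B: And between the two ends of the path?

A: The step carries a reaction energy of 5.6 kcal/mol in electronic energy between the minima at the two ends of the path at B3LYP-D3(BJ)/def2-SVP in the gas phase.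

B: Which level comes next?

A: Stay with the same basis set: the single point on the saddle point yields a 54.9 kcal/mol barrier in electronic energy above the minimum at the reactant end of the path at B3LYP/def2-SVP//B3LYP-D3(BJ)/def2-SVP in the gas phase. The single points on the two ends yield a reaction energy of 6.2 kcal/mol in electronic energy between the minima at the two ends of the path at B3LYP/def2-SVP//B3LYP-D3(BJ)/def2-SVP in the gas phase.

B: How far does that barrier stand from the first one?

A: In electronic energy in the gas phase, the change from B3LYP-D3(BJ)/def2-SVP to B3LYP/def2-SVP//B3LYP-D3(BJ)/def2-SVP moves the barrier, counted from the minimum at the reactant end of the path, by 0.5 kcal/mol, which counts as about the same.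

B: And the remaining level?

A: On the same structures, with a new functional and a new basis set, the calculation arrives at a 58.3 kcal/mol barrier in electronic energy above the minimum at the reactant end of the path at M06-2X/def2-TZVP//B3LYP-D3(BJ)/def2-SVP in the gas phase. For the two ends of the path it has a reaction energy of 8.0 kcal/mol in electronic energy between the minima at the two ends of the path at M06-2X/def2-TZVP//B3LYP-D3(BJ)/def2-SVP in the gas phase.

B: What is the shift against the level of the geometries?

A: In electronic energy in the gas phase, the change from B3LYP-D3(BJ)/def2-SVP to M06-2X/def2-TZVP//B3LYP-D3(BJ)/def2-SVP raises the barrier, counted from the minimum at the reactant end of the path, by 3.9 kcal/mol.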